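Let us start with what stands on the board. The reactant is `C=CCOc1ccc(COC)cc1`, with labels `COC[c:6]1cc[c:9]([O:4][CH2:2][CH:10]=[CH2:3])[cH:11][cH:8]1`. A benzene ring carries an allyloxy group on C9 and a methoxymethyl group on C6, directly across the ring from C9. C11 is the ring carbon next to C9 and bears a hydrogen; C8 lies between C11 and C6. The allyl chain runs from O4 through the methylene C2 and the middle carbon C10 out to the terminal methylene C3.

The product is `[CH2:2]=[CH:10][CH2:3][C@@H:11]1[CH:8]=[C:6](COC)C=C[C:9]1=[O:4]`. Reading the two drawings side by side, C11-C3 forms and O4-C2 breaks. C9-O4 rises to a double bond, and so does C2-C10, while C10-C3 drops to a single bond. The allyl group therefore arrives on C11 turned end for end, and the ring is left as a cyclohexadienone with a saturated carbon at C11. At the transition state the atoms O4, C2, C10, C3, C11 and C9 form a ring of six, in the boat shape, and C8 and C6 lie outside that ring.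

Before we look at any number, we recall what a forecaster said who saw only these drawings. The forecaster reasoned that the methoxymethyl group would leave the barrier where a plain allyl aryl ether would have it. It reasoned that the boat should cost somewhat more than a chair, and that the barrier should be set accordingly. The forecaster mistakenly thought that the carbon-oxygen bond is long and polarizable (the bond is in fact polar, and shorter than a carbon-carbon single bond), so it expected O4-C2 to stretch before C11-C3 has formed much. The forecaster argued that the loss of the intact benzene ring would push the transition state toward the product, but that the cyclic shift of electrons would keep it in the middle. It expected a single transition state and a single stage.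

Now we walk the path. Two conventions come beforehand: charges are IAO charges and bond orders are Wiberg bond orders in the IAO basis, and energies are given in electronic energy at B3LYP-D3(BJ)/def2-SVP in the gas phase, unless something else is named, and a barrier is counted from the minimum at the reactant end of the path.

Our opening stop is on the reactant side, where we look at the ether bond and at the gap between the allyl terminus and the ring carbon: at 27% of the stretch of the path in which the bonds change the electronic energy at B3LYP-D3(BJ)/def2-SVP in the gas phase is 30.3 kcal/mol above the minimum at the reactant end of the path, with C11-C3 at 2.54 Å (bond order 0.10), O4-C2 at 1.86 Å (0.60).

How high is the top? The calculation finds a barrier of 37.3 kcal/mol in electronic energy above the minimum at the reactant end of the path at B3LYP-D3(BJ)/def2-SVP in the gas phase. A single-point energy on the same geometry yields a barrier of 44.2 kcal/mol in electronic energy above the minimum at the reactant end of the path at ωB97M-V/def2-TZVP//B3LYP-D3(BJ)/def2-SVP in the gas phase. On the height of the climb, the blind forecast of 36.0 kcal/mol for the barrier in electronic energy above the minimum at the reactant end of the path at B3LYP-D3(BJ)/def2-SVP in the gas phase came out 1.3 kcal/mol too low, which counts as a hit.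

Where on the path does the top stand? The transition state lies at 54% of the stretch of the path in which the bonds change. Regarding that position, the blind forecast that the transition state would be central holds: judged by how far the bond changes have come, the transition state is central.

Which of the two sigma bonds goes ahead of the other? The forecast that O4-C2 would change before C11-C3 along the path holds: along the path O4-C2 changes before C11-C3.

Does the path pause anywhere between the two changes? As to its shape, the forecast that the path would run in one stage holds: along the path the bonds change in one stage.

What remains is the product end, where we look at the same two distances once again, now with the allyl group sitting on the ring carbon: at 99% of the stretch of the path in which the bonds change the electronic energy at B3LYP-D3(BJ)/def2-SVP in the gas phase is 22.8 kcal/mol above the minimum at the reactant end of the path, with C11-C3 at 1.68 Å (bond order 0.87), O4-C2 at 2.57 Å (0.02).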